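Let us start with what the drawing offers. We have the step on the board: `Fc1ccc(-[c:1]2[n:2][n:6][cH:11][n:7][n:8]2)cc1.[CH:3]#[CH:10]>>Fc1ccc([C@@:1]23[N:2]=[N:6][C@@H:11]([N:7]=[N:8]2)[CH:10]=[CH:3]3)cc1`

On the left stands a six-membered ring of C1, N2, N6, C11, N7 and N8: two carbons and four nitrogens. C1 carries a phenyl ring with fluorine opposite the point of attachment, and its neighbours in the ring are N2 and N8. C11 carries a hydrogen, and its neighbours in the ring are N6 and N7. The partner is an alkyne of two carbons, C3 and C10, with one hydrogen on each.

Now we read across the arrow. C1-C3 forms and C11-C10 forms, so the alkyne ends up bonded to the two ring carbons that face each other. C1-N2, C1-N8, N6-C11 and N7-C11 each drop to a single bond. N2-N6 and N8-N7 each rise to a double bond. C3-C10 is drawn triple on the left and double on the right. In the product, C1 and C11 are joined by three bridges of two atoms each: N2 and N6, N8 and N7, C3 and C10.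

The step drawn here, read from left to right, is a Diels-Alder reaction of an azine with an alkyne.

The saddle point and the minima on both sides were optimised at B3LYP-D3(BJ)/def2-SVP. Other levels enter as single points on those structures. Before we write any energy on the board, we fix our terms: the level is B3LYP-D3(BJ)/def2-SVP in the gas phase, the energies are given in electronic energy and a barrier is counted from the separated molecules, unless something else is named.

What does each of the other levels do to the barrier of this step? We take B3LYP-D3(BJ)/def2-TZVP to begin with. With B3LYP-D3(BJ)/def2-SVP as the reference, B3LYP-D3(BJ)/def2-TZVP//B3LYP-D3(BJ)/def2-SVP gives a barrier, counted from the separated molecules, that is 2.1 kcal/mol higher, in electronic energy in the gas phase. Next on the board stands ωB97X-D/def2-TZVP. With B3LYP-D3(BJ)/def2-SVP as the reference, ωB97X-D/def2-TZVP//B3LYP-D3(BJ)/def2-SVP gives a barrier, counted from the separated molecules, that is 5.3 kcal/mol higher, in electronic energy in the gas phase.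

How high, then, is this saddle point at each level, in the same order? With the saddle point and the minima on both sides kept as optimised at B3LYP-D3(BJ)/def2-SVP, the barrier in electronic energy above the separated molecules in the gas phase comes to 14.6 kcal/mol at B3LYP-D3(BJ)/def2-SVP, 16.7 kcal/mol at B3LYP-D3(BJ)/def2-TZVP and 19.9 kcal/mol at ωB97X-D/def2-TZVP.

That leaves the two ends of the step. What separates the molecules on the left from the product on the right? The calculation places the two sides at a reaction energy of -36.6 kcal/mol at B3LYP-D3(BJ)/def2-SVP in the gas phase, in electronic energy, between the separate, relaxed molecules of the two sides. Next comes a reaction energy of -33.1 kcal/mol at B3LYP-D3(BJ)/def2-TZVP//B3LYP-D3(BJ)/def2-SVP in the gas phase, in electronic energy, between the separate, relaxed molecules of the two sides. The third entry on the board is a reaction energy of -36.0 kcal/mol at ωB97X-D/def2-TZVP//B3LYP-D3(BJ)/def2-SVP in the gas phase, in electronic energy, between the separate, relaxed molecules of the two sides.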